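A: Two bonds break and one forms in `COC(=O)C[C:5]1([N+:7](=[O:3])[O-:1])CC[CH2:9]1>>COC(=O)C[C:5]1=[CH:9]CC1.[N:7](=[O:3])[OH:1]`: H9-O1 forms, H9-C9 breaks, C5-N7 breaks.

B: Where do those three bonds sit in the reactant?

A: C5 and C9 are neighbours in a four-membered ring. C5 carries the nitro group, with N7 bearing a formal positive charge and O1 a formal negative one, and it also carries a methylene that leads to the methyl ester. C9 carries H9.

B: And what is left once those bonds have changed?

A: N7 leaves C5 with both its oxygens, and H9 ends up on O1, which gives nitrous acid. C9-C5 rises to a double bond. The four-membered ring stays closed, and the methylene with the ester group stays on C5.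

A: The step drawn here, read from left to right, is a five-centre loss of nitrous acid from a nitroalkane.

B: Which structures do we have for it?

A: The saddle point and the minima on both sides were optimised at B3LYP-D3(BJ)/def2-SVP. Every other level is a single point on those geometries.

B: That leaves three questions. How high is the saddle point above the reactant? How far does that number differ from level to level? And what energy lies between the two sides?

A: Energies are given in electronic energy at B3LYP-D3(BJ)/def2-SVP in the gas phase and a barrier is counted from the reactant at its lowest located minimum, unless something else is named.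

B: Take the shifts before the barriers. What does ωB97M-V/def2-TZVP do?

A: From B3LYP-D3(BJ)/def2-SVP to ωB97M-V/def2-TZVP//B3LYP-D3(BJ)/def2-SVP the barrier, counted from the reactant at its lowest located minimum, rises by 2.6 kcal/mol; both barriers are in electronic energy in the gas phase.

B: And ωB97X-D/6-311+G(d,p)?

A: From B3LYP-D3(BJ)/def2-SVP to ωB97X-D/6-311+G(d,p)//B3LYP-D3(BJ)/def2-SVP the barrier, counted from the reactant at its lowest located minimum, rises by 2.4 kcal/mol; both barriers are in electronic energy in the gas phase.

B: Then the same name with the other basis set, ωB97X-D/def2-TZVP?

A: From B3LYP-D3(BJ)/def2-SVP to ωB97X-D/def2-TZVP//B3LYP-D3(BJ)/def2-SVP the barrier, counted from the reactant at its lowest located minimum, rises by 2.6 kcal/mol; both barriers are in electronic energy in the gas phase.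

B: Now the barriers themselves, in the same order.

A: Level after level on the same structures (the saddle point and the minima on both sides, from B3LYP-D3(BJ)/def2-SVP), the barrier in electronic energy above the reactant at its lowest located minimum in the gas phase reads 47.9 kcal/mol at B3LYP-D3(BJ)/def2-SVP, 50.5 kcal/mol at ωB97M-V/def2-TZVP, 50.3 kcal/mol at ωB97X-D/6-311+G(d,p) and 50.5 kcal/mol at ωB97X-D/def2-TZVP.

B: Now the two sides of the equation, starting from the level of the geometry. What lies between them?

A: The calculation has a reaction energy of 32.6 kcal/mol at B3LYP-D3(BJ)/def2-SVP in the gas phase, in electronic energy, between the separate, relaxed molecules of the two sides.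

B: And on the next level of the list?

A: Here the step comes out with a reaction energy of 26.7 kcal/mol at ωB97M-V/def2-TZVP//B3LYP-D3(BJ)/def2-SVP in the gas phase, in electronic energy, between the separate, relaxed molecules of the two sides.

B: And with the two remaining levels, one at a time?

A: The step carries a reaction energy of 29.3 kcal/mol at ωB97X-D/6-311+G(d,p)//B3LYP-D3(BJ)/def2-SVP in the gas phase, in electronic energy, between the separate, relaxed molecules of the two sides. The last entry is a reaction energy of 27.7 kcal/mol at ωB97X-D/def2-TZVP//B3LYP-D3(BJ)/def2-SVP in the gas phase, in electronic energy, between the separate, relaxed molecules of the two sides.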